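Take the step as drawn: `O=[C:5]1[O:4][C@H:11]2[CH:1]=[CH:9][C@:7]1(F)[C:8](c1ccco1)=[CH:10]2>>O=[C:5]=[O:4].F[c:7]1[cH:9][cH:1][cH:11][cH:10][c:8]1-c1ccco1`. C7 carries the fluorine atom and is bonded to C8, which carries the furan ring. C5 is the carbonyl carbon of the lactone bridge, and O4 links it to C11, a carbon with one hydrogen. Two bonds break, C7-C5 and C11-O4, while the carbons C7, C9, C1, C11, C10 and C8 stay joined in one ring.

As drawn, from left to right, this step is a retro-Diels-Alder loss of carbon dioxide from the bicyclic adduct of a 2-pyrone and an alkyne.

A sceptic has questions before accepting any height for this saddle point. What kind of energy is being quoted? Counted from which zero? Does the figure move when the kind of energy changes, and in which direction? What follows is electronic energy at ωB97M-V/def2-TZVP on geometries from B3LYP-D3(BJ)/def2-SVP in the gas phase wherever nothing else is named, with each barrier counted from the reactant at its lowest located minimum.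

The starting figure comes from the bare electronic surface, and the calculation assigns this step a barrier of 17.3 kcal/mol in electronic energy above the reactant at its lowest located minimum at ωB97M-V/def2-TZVP//B3LYP-D3(BJ)/def2-SVP in the gas phase. What happens once the vibrations enter? Zero-point energy brings a barrier of 15.7 kcal/mol in electronic energy with zero-point energy above the reactant at its lowest located minimum at ωB97M-V/def2-TZVP//B3LYP-D3(BJ)/def2-SVP in the gas phase. Thermal terms are the next thing to ask about. Enthalpy brings a barrier of 15.8 kcal/mol in enthalpy above the reactant at its lowest located minimum at ωB97M-V/def2-TZVP//B3LYP-D3(BJ)/def2-SVP in the gas phase.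

Which quantity does a rate answer to? The free energy of activation is the free-energy gap between the transition state and the reactant, the quantity that enters the rate constant in transition-state theory. For this molecule the calculation arrives at a barrier of 15.6 kcal/mol in free energy (harmonic, 1 atm) above the reactant at its lowest located minimum at ωB97M-V/def2-TZVP//B3LYP-D3(BJ)/def2-SVP in the gas phase.

Does that figure depend on the handling of the softest vibrations? The treatment after Grimme yields a barrier of 15.6 kcal/mol in free energy (low modes after Grimme, 1 atm) above the reactant at its lowest located minimum at ωB97M-V/def2-TZVP//B3LYP-D3(BJ)/def2-SVP in the gas phase. And what of the standard state, the last choice left to check? The harmonic treatment then yields a barrier of 15.6 kcal/mol in free energy (harmonic, 1 M) above the reactant at its lowest located minimum at ωB97M-V/def2-TZVP//B3LYP-D3(BJ)/def2-SVP in the gas phase. With both choices changed, the step carries a barrier of 15.6 kcal/mol in free energy (low modes after Grimme, 1 M) above the reactant at its lowest located minimum at ωB97M-V/def2-TZVP//B3LYP-D3(BJ)/def2-SVP in the gas phase.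

Where does the step lead, once carbon dioxide has left? The step has a reaction energy in electronic energy between the minima at the two ends of the path at ωB97M-V/def2-TZVP//B3LYP-D3(BJ)/def2-SVP in the gas phase that comes to -49.9 kcal/mol. The path shows a reaction energy in electronic energy between the minima at the two ends of the path at B3LYP-D3(BJ)/def2-SVP in the gas phase that comes to -55.1 kcal/mol.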